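The bonds to make and break can be read from the labels in `C[n:8]1[n:2][n:5][c:1](-c2cc(F)cc(F)c2)[n:9]1>>C[N-:8][N+:9]#[C:1]c1cc(F)cc(F)c1.[N:2]#[N:5]`: C1-N5 and N8-N2 break, and no bond forms between atoms that start apart. As drawn, from left to right, this step is a loss of dinitrogen from a 2,5-disubstituted tetrazole to a nitrile imine. The reactant, `C[n:8]1[n:2][n:5][c:1](-c2cc(F)cc(F)c2)[n:9]1`, is a five-membered ring of four nitrogens and one carbon. Going round it, N8 is bonded to N2, N2 to N5, N5 to C1, C1 to N9, and N9 back to N8. Two ring atoms carry substituents. N8 carries a methyl group, and C1 carries a phenyl ring with a fluorine at each of its two meta positions. N2, N5 and N9 carry nothing beyond their ring neighbours. Both bonds that break are ring bonds, and they are the two that tie the adjacent pair N2 and N5 to the rest of the ring. C1-N5 joins that pair to the carbon that bears the aryl group, and N8-N2 joins it to the nitrogen that bears the methyl group. With those two bonds cut, the ring is open at both places, and one molecule becomes two. The pair leaves as dinitrogen, in which N2-N5 rises to a triple bond. The rest is an open chain: N8 now bears the methyl group and a negative charge, N9 bears a positive charge, and C1-N9 rises to a triple bond, with the aryl group still on C1. Both barriers count from the reactant at its lowest located minimum, at B3LYP-D3(BJ)/def2-SVP in the gas phase, with geometries and harmonic frequencies of that level; in this class one molecule passes through the saddle point. Added here is the change in zero-point energy, the energy that a molecule's vibrations keep even at absolute zero. A correction of -3.9 kcal/mol leads from 44.6 kcal/mol in electronic energy to 40.7 kcal/mol with zero-point energy. 197 reactions counted for the class: a median correction of -3.7 kcal/mol, four in five between -3.9 kcal/mol and -3.6 kcal/mol. Among these reactions a correction of -3.7 kcal/mol brought the electronic barrier to the one with zero-point energy, within a margin of 0.2 kcal/mol, in at least four cases in five. For this reaction the median correction gives 40.9 kcal/mol, the computed barrier 40.7 kcal/mol: a gap of 0.2 kcal/mol, inside the margin.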